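How much does the barrier of this step depend on the kind of calculation, and what do I allow for on a next step of its class?

Let us start with the groups as drawn: a thiazole ring carries an azide group on one carbon and a methyl ester group on another, in `COC(=O)c1cs[c:5]([N:7]=[N+:3]=[N-:8])[n:6]1>>COC(=O)c1cs[c:5]2[n:7][n:3][n:8][n:6]12`. As drawn, from left to right, this step is an azide-tetrazole ring closure.

Now the atoms. C5 is the ring carbon between the sulfur and the ring nitrogen N6, and it bears the azide group. The azide is attached to C5 through N7; N3 is its middle nitrogen, with the formal positive charge, and N8 is its terminal nitrogen, with the formal negative charge. In the reactant N6 has two neighbours, both in the ring: C5 and the ring carbon that bears the methyl ester group. N6 carries neither a hydrogen nor a substituent. The ester group therefore stands on the atom next to N6, while the sulfur stands on the far side of C5.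

One bond forms, N6-N8, where the terminal azide nitrogen closes onto the ring nitrogen, and none breaks as drawn. Written with alternating single and double bonds, C5-N6 is a double bond of the thiazole ring in the reactant and drops to a single bond in the product, C5-N7 rises to a double bond, and N3-N7 drops to a single bond.

The product holds a new five-membered ring, a tetrazole with four nitrogens and one carbon, fused to the thiazole ring. The two rings share C5 and N6, N6 now bears three ring bonds, and the formal charges of the azide are gone as drawn. The methyl ester group and the ring hydrogen are drawn unchanged on both sides.

Gas phase, electronic energies, barriers from the reactant at its lowest located minimum; the geometries come from B3LYP-D3(BJ)/def2-SVP. At B3LYP/def2-SVP this step's barrier is 25.6 kcal/mol, at B3LYP-D3(BJ)/def2-SVP 24.8 kcal/mol: a move by -0.8 kcal/mol. Eight of ten of the 355 steps of its class computed alike show a move between -1.0 kcal/mol and -0.5 kcal/mol, with a median of -0.6 kcal/mol: this step lies inside that span. What to allow for on a next step of this class computed alike: 0.4 kcal/mol around the barrier at B3LYP/def2-SVP with the class's median added, as in eight of ten or more of these steps. On this step itself 25.6 kcal/mol with the median added gives 25.0 kcal/mol, 0.2 kcal/mol from the 24.8 kcal/mol at B3LYP-D3(BJ)/def2-SVP: within that allowance.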